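`C[C:1]#[N+:7][S-:2].C[C:3](C)=[CH:8]C1CC1`

One methyl group sits on C1, two methyl groups on C3, and a hydrogen and a cyclopropyl group on C8 in `C[C:1]#[N+:7][S-:2].C[C:3](C)=[CH:8]C1CC1>>C[C:1]1=[N:7][S:2][C@@H:8](C2CC2)[C:3]1(C)C`.

The step drawn here, read from left to right, is a 1,3-dipolar cycloaddition of a nitrile sulfide to an alkene.

The nitrile sulfide is a short chain: the methyl group, then C1, N7 and S2. C1 and N7 are joined by a triple bond, N7 carries the formal plus charge, and S2 carries the formal minus charge and is bonded to N7 alone. The two ends of the chain that react are C1 and S2, with N7 between them.

The alkene has its double bond between C3 and C8, and its two ends differ as drawn. C3 bears no hydrogen, only its two methyl groups. C8 bears one hydrogen and the three-membered ring, and the carbons of that ring take no part in any bond change. The two methyl groups on C3 are identical, and the alkene has no stereocentre.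

Two bonds form, and the drawing pairs the ends in one particular way. C1-C3 is a new bond, from the carbon of the nitrile sulfide to the carbon with the two methyl groups. S2-C8 is a new bond, from the sulfur to the carbon with the cyclopropyl group. No bond breaks outright. C3-C8 drops to a single bond, and C1-N7, drawn triple in the reactant, is drawn double in the product. What is new is a neutral five-membered ring of C1, N7, S2, C8 and C3, in which C3 is a quaternary carbon and C8 is a stereocentre, drawn as one configuration.

Counted from the separated molecules; in this class two molecules meet at the saddle point; all at B3LYP-D3(BJ)/def2-SVP in the gas phase, the geometries and harmonic frequencies too. The energy that vibrations keep at absolute zero, the zero-point energy, differs between starting point and saddle point: that difference is added. 8.8 kcal/mol in electronic energy, 9.8 kcal/mol with zero-point energy: a correction of +1.0 kcal/mol. 491 reactions of the class are counted: their median correction is +1.0 kcal/mol, and four of five run from +0.7 kcal/mol to +1.3 kcal/mol. Among these reactions a correction of +1.0 kcal/mol brought the electronic barrier to the one with zero-point energy, within a margin of 0.3 kcal/mol, in at least four cases in five. For this reaction the sum is 9.8 kcal/mol, the computed barrier 9.8 kcal/mol: a gap of 0.0 kcal/mol, inside the margin.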